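For the step `COC(=O)[CH:6]=[N+:9]=[N-:8].C1COC([C:7]#[CH:1])O1>>COC(=O)[C@@H:6]1[N:9]=[N:8][C:7](C2OCCO2)=[CH:1]1`, what barrier and what reaction energy does each level of theory give?

Two bonds have to form, C6-C1 and N8-C7. C6-N9 drops to a single bond, and C1-C7 goes from the triple bond of `[CH:1]#[C:7]C1OCCO1` to the double bond of the product. The ester group stands on C6, and C7 carries the ring with the two oxygen atoms. The new ring of `COC(=O)[C@H:6]1[CH:1]=[C:7](C2OCCO2)[N:8]=[N:9]1` holds C6, N9, N8, C7 and C1, five atoms in all. The step drawn here, read from left to right, is a 1,3-dipolar cycloaddition of a diazo compound to an alkyne.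

The saddle point and the minima on both sides were optimised at B3LYP-D3(BJ)/def2-SVP in the gas phase, and every other level here is a single point on those structures. At the saddle point the reacting atoms form a ring of five atoms, and the carbonyl group on C6 is s-trans.

How high is that saddle point at the geometry's own level, and where do the two ends of the path lie relative to each other? What follows is electronic energy at B3LYP-D3(BJ)/def2-SVP in the gas phase, with each barrier counted from the complex of the two partners, wherever nothing else is named. The calculation finds a barrier of 21.5 kcal/mol at B3LYP-D3(BJ)/def2-SVP in the gas phase, in electronic energy, above the complex of the two partners. For the whole step the computed value is a -40.9 kcal/mol reaction energy at B3LYP-D3(BJ)/def2-SVP in the gas phase, in electronic energy, between the minima at the two ends of the path.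

What do the other levels give? They are taken one functional after another, and within the last functional one basis set after another. The opening single point brings a barrier of 20.5 kcal/mol at B3LYP/6-31G(d)//B3LYP-D3(BJ)/def2-SVP in the gas phase, in electronic energy, above the complex of the two partners. The two ends of the path stand at a -43.7 kcal/mol reaction energy at B3LYP/6-31G(d)//B3LYP-D3(BJ)/def2-SVP in the gas phase, in electronic energy, between the minima at the two ends of the path. In electronic energy in the gas phase, the change from B3LYP-D3(BJ)/def2-SVP to B3LYP/6-31G(d)//B3LYP-D3(BJ)/def2-SVP moves the barrier, counted from the complex of the two partners, by 1.0 kcal/mol: the two values count as about the same.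

The second functional delivers a barrier of 19.8 kcal/mol at PBE0-D3(BJ)/def2-SVP//B3LYP-D3(BJ)/def2-SVP in the gas phase, in electronic energy, above the complex of the two partners. The step as a whole comes to a -50.2 kcal/mol reaction energy at PBE0-D3(BJ)/def2-SVP//B3LYP-D3(BJ)/def2-SVP in the gas phase, in electronic energy, between the minima at the two ends of the path. How far does that barrier stand from the geometry's own value? In electronic energy in the gas phase, the change from B3LYP-D3(BJ)/def2-SVP to PBE0-D3(BJ)/def2-SVP//B3LYP-D3(BJ)/def2-SVP lowers the barrier, counted from the complex of the two partners, by 1.7 kcal/mol.

The third functional comes with three basis sets. The first of them yields a barrier of 23.8 kcal/mol at ωB97X-D/def2-SVP//B3LYP-D3(BJ)/def2-SVP in the gas phase, in electronic energy, above the complex of the two partners, and the step as a whole has a -47.7 kcal/mol reaction energy at ωB97X-D/def2-SVP//B3LYP-D3(BJ)/def2-SVP in the gas phase, in electronic energy, between the minima at the two ends of the path. In electronic energy in the gas phase, the change from B3LYP-D3(BJ)/def2-SVP to ωB97X-D/def2-SVP//B3LYP-D3(BJ)/def2-SVP raises the barrier, counted from the complex of the two partners, by 2.3 kcal/mol.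

With the second basis set the saddle point lies at a barrier of 23.6 kcal/mol at ωB97X-D/6-311+G(d,p)//B3LYP-D3(BJ)/def2-SVP in the gas phase, in electronic energy, above the complex of the two partners, and the ends of the path are separated by a -45.2 kcal/mol reaction energy at ωB97X-D/6-311+G(d,p)//B3LYP-D3(BJ)/def2-SVP in the gas phase, in electronic energy, between the minima at the two ends of the path. In electronic energy in the gas phase, the change from B3LYP-D3(BJ)/def2-SVP to ωB97X-D/6-311+G(d,p)//B3LYP-D3(BJ)/def2-SVP raises the barrier, counted from the complex of the two partners, by 2.1 kcal/mol.

The third basis set closes the series with a barrier of 24.4 kcal/mol at ωB97X-D/def2-TZVP//B3LYP-D3(BJ)/def2-SVP in the gas phase, in electronic energy, above the complex of the two partners, and for the whole step it has a -44.1 kcal/mol reaction energy at ωB97X-D/def2-TZVP//B3LYP-D3(BJ)/def2-SVP in the gas phase, in electronic energy, between the minima at the two ends of the path. In electronic energy in the gas phase, the change from B3LYP-D3(BJ)/def2-SVP to ωB97X-D/def2-TZVP//B3LYP-D3(BJ)/def2-SVP raises the barrier, counted from the complex of the two partners, by 2.9 kcal/mol.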